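Student: When people quote "the barrier" for this reaction, which number are they talking about?

Tutor: Let us begin with the drawing, `FC(F)(F)[C:5]([CH:7]=[C:9]=[O:10])=[O:8].C[C:3]#[CH:2]>>C[c:3]1[o:8][c:5](C(F)(F)F)[cH:7][c:9](=[O:10])[cH:2]1`. On the ketene, C9 carries O10 and is joined to C7, and C7 is joined to C5. C5 bears O8 and the trifluoromethyl group. On the alkyne, C3 bears the methyl group and C2 bears a hydrogen. The new bonds are O8-C3 and C9-C2, so two bonds form. The product is a six-membered ring. In it, C5-C7 rises to a double bond, O8-C5 drops to a single bond, C7-C9 drops to a single bond, and C2-C3 drops from a triple to a double bond.

The step drawn here, read from left to right, is a [4+2] cycloaddition of an alpha-oxoketene with an alkyne to a 4H-pyran-4-one.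

Two things are open now. How high does the saddle point stand? And how far does the answer move from one kind of energy to another?

Energies are given in electronic energy at ωB97M-V/def2-TZVP//B3LYP-D3(BJ)/def2-SVP in the gas phase, unless something else is named, and a barrier is counted from the separated molecules. The climb for this step comes out as a barrier of 17.4 kcal/mol in electronic energy above the separated molecules at ωB97M-V/def2-TZVP//B3LYP-D3(BJ)/def2-SVP in the gas phase.

Now we go through the kinds of energy, one at a time. Zero-point energy comes next, and with it the step has a barrier of 18.3 kcal/mol in electronic energy with zero-point energy above the separated molecules at ωB97M-V/def2-TZVP//B3LYP-D3(BJ)/def2-SVP in the gas phase.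

The enthalpy of activation is the heat that must be taken up at constant pressure to carry the separated molecules to the saddle point. For this step, the calculation arrives at a barrier of 17.7 kcal/mol in enthalpy above the separated molecules at ωB97M-V/def2-TZVP//B3LYP-D3(BJ)/def2-SVP in the gas phase.

Free energy is the next kind. Going from electronic energy to free energy (harmonic, 1 atm) at B3LYP-D3(BJ)/def2-SVP in the gas phase raises the barrier, counted from the separated molecules, by 12.1 kcal/mol. With the triple-zeta energies, the step has a barrier of 29.5 kcal/mol in free energy (harmonic, 1 atm) above the separated molecules at ωB97M-V/def2-TZVP//B3LYP-D3(BJ)/def2-SVP in the gas phase.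

The treatment of the low modes is another choice. Changing it brings us to a barrier of 30.0 kcal/mol in free energy (low modes after Grimme, 1 atm) above the separated molecules at ωB97M-V/def2-TZVP//B3LYP-D3(BJ)/def2-SVP in the gas phase.

The standard state is the remaining choice. One value here is a barrier of 27.6 kcal/mol in free energy (harmonic, 1 M) above the separated molecules at ωB97M-V/def2-TZVP//B3LYP-D3(BJ)/def2-SVP in the gas phase. The other is a barrier of 28.2 kcal/mol in free energy (low modes after Grimme, 1 M) above the separated molecules at ωB97M-V/def2-TZVP//B3LYP-D3(BJ)/def2-SVP in the gas phase.

And where does the step lead? The step has a reaction energy in electronic energy between the minima at the two ends of the path at B3LYP-D3(BJ)/def2-SVP in the gas phase that comes to -58.1 kcal/mol. It also has a reaction energy in electronic energy between the minima at the two ends of the path at ωB97M-V/def2-TZVP//B3LYP-D3(BJ)/def2-SVP in the gas phase that comes to -54.6 kcal/mol.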